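`C[C:5](=[CH2:4])[N-:2][N+:9]#[C:6]c1ccc(Cl)cc1`

The bonds to be made and broken among C4, C5, N2, N9 and C6 are read from the labelled reaction `C[C:5](=[CH2:4])[N-:2][N+:9]#[C:6]c1ccc(Cl)cc1>>C[C:5]1=[N:2][N:9]=[C:6](c2ccc(Cl)cc2)[CH2:4]1`. As drawn, from left to right, this step is a 1,5-electrocyclisation of an N-vinyl nitrile imine. The reactant `[CH2:4]=[C:5](C)[N-:2][N+:9]#[C:6]c1ccc(Cl)cc1` is an open chain of these five atoms, running from C4 through C5, N2 and N9 to C6. It bears two formal charges, a negative one on N2 and a positive one on N9. C4 is a methylene end, joined to C5 by a carbon-carbon double bond. C5 carries a methyl group. At the far end of the chain, C6 is triply bonded to N9 and carries a phenyl ring with a chlorine atom para to C6. The product `C[C:5]1=[N:2][N:9]=[C:6](c2ccc(Cl)cc2)[CH2:4]1` is a five-membered ring of three carbons and two nitrogens. One new bond arises, C6-C4, which joins the two ends of the chain and closes that ring. No pair of bonded atoms in the reactant comes apart in the drawing; what goes is bond multiplicity. C5-C4 drops to a single bond, and N2-C5 rises to a double bond. C6-N9 is drawn triple in the reactant and double in the product. The product is neutral at N2 and N9, with both formal charges gone. The class is one in which one molecule becomes another; energies, geometries and harmonic frequencies alike come from B3LYP-D3(BJ)/def2-SVP, gas phase; a reaction energy here is the product side's energy less the reactant side's, taken between the reactant and the product, each at its lowest located minimum; 298.15 K, every species an ideal gas at 1 atm. This step has an electronic reaction energy of -40.8 kcal/mol; in free energy it stands at -37.0 kcal/mol: a correction of +3.8 kcal/mol. This correction is made of +0.6 kcal/mol in zero-point energy and thermal enthalpy and +3.2 kcal/mol in the entropy term. Over all 14,077 computed steps in which one molecule becomes another, whatever their class, none larger than 26 non-hydrogen atoms, the middle one of the corrections is 0.0 kcal/mol; four in five stay between -1.7 kcal/mol and +2.8 kcal/mol; a step of an unknown class can go by its electronic reaction energy alone, give or take 2.8 kcal/mol. Among 133 counted steps of this class the median correction is +3.5 kcal/mol; +2.4 kcal/mol to +4.0 kcal/mol holds four in five; this step lies inside that range. To estimate the reaction energy in free energy of a further step of this class, add 3.5 kcal/mol to its electronic reaction energy and allow 1.1 kcal/mol, as far as that range reaches from the median; what the margin covers is the correction's spread, not the error of a reaction energy. Here the rule by the count of molecules leaves -40.8 kcal/mol as it stands, and the calculation gives -37.0 kcal/mol: a gap of 3.8 kcal/mol, outside that rule's margin of 2.8 kcal/mol. By the class's rule the estimate is -40.8 kcal/mol plus 3.5 kcal/mol, or -37.3 kcal/mol: a gap of 0.3 kcal/mol to the computed -37.0 kcal/mol, inside that rule's margin of 1.1 kcal/mol; here the class's rule comes nearer. B3LYP-D3(BJ)/def2-SVP puts this step's electronic reaction energy too high: on the same geometries ωB97M-V/def2-TZVP gives -52.2 kcal/mol.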